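`Fc1c(cccc1C(F)F)[C@@H](C)Nc1nc(C)nc2cc3OCC[C@H]4[CH2:3][N:5]([CH2:6]CN4c3cc21)[C:4]([CH:2]1COC1)=[O:1]`

A: Start with the rings. A quinazoline carries a fused oxazepine on its benzene half, and that ring shares a carbon-nitrogen edge with a piperazine. On the pyrimidine half sit a methyl group and an amine nitrogen leading through a methyl-bearing carbon to a benzene ring with fluorine and difluoromethyl groups. The piperazine nitrogen N5 carries the carbonyl carbon C4, and C4 holds an oxetane through C2.

B: Drawn out, it reads: `Fc1c(cccc1C(F)F)[C@@H](C)Nc1nc(C)nc2cc3OCC[C@H]4[CH2:3][N:5]([CH2:6]CN4c3cc21)[C:4]([CH:2]1COC1)=[O:1]`. The moving part is C4-N5, with O1 on C4 and the ring carbons C3 and C6 on N5.

A: The step is a rotation around the bond from carbon to nitrogen of a tertiary amide. In the form it leaves C3 stands on the side of O1, and in the form it reaches C6 does.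

B: Both energies and geometries were produced by OrbMol v2 (a neural network potential). Before any number came out, a forecast was made from the drawing alone.

A: The forecaster read the axis as a carbonyl joined to a ring nitrogen and took the barrier to come mainly from losing the donation of the nitrogen lone pair into the carbonyl. The forecaster judged that the piperazine held C3 and C6 back, leaving only mild crowding in the planar form, while the oxetane carbon pressed on whichever ring carbon lay opposite O1 and trimmed the barrier a little against a simple acetyl amide. The oxetane oxygen, the forecaster reasoned, withdrew electrons and made the carbonyl more demanding, which pushed the barrier up a little, and the other ring nitrogen and the carbons beta to N5 weakened the donor enough to offset that. With nothing around the molecule in the gas phase to favour the polar planar amide, the forecaster placed the barrier below what a polar medium would give. C3 neighboured the branched ring junction and C6 did not, yet the forecaster thought the difference slight and put the two rotamers almost level. At the saddle the forecaster pictured N5 going pyramidal, its lone pair lying roughly in the carbonyl plane, and the bond turning essentially single.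

B: What did the calculation give for the climb?

A: The measure is gas-phase electronic energy, from the starting form. The path makes a climb of 19.1 kcal/mol to the saddle point. The path was traced from one initial conformer. The guess for the barrier, 15.5 kcal/mol, turned out 3.6 kcal/mol too low. The end minus the start is 0.0 kcal/mol, too little to call one the lower. The potential aims to copy ωB97M-V/def2-TZVPD.

B: And the axis?

A: C4-N5 runs from 1.36 Å through 1.44 Å at the saddle to 1.36 Å. The guess for the axis at the saddle point, 1.46 Å, lay 0.02 Å too long.

B: How do the torsions run?

A: The torsion angle O1-C4-N5-C3 passes from about -5° in the form it leaves to 62° at the transition state and to about 175° in the form it reaches. At the saddle point the torsion angle O1-C4-N5-C6 comes to -69°; it is about -175° in the form it leaves and about 0° in the form it reaches. At the transition state both groups on N5 lean toward O1, one on each face of the carbonyl plane.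

B: What does N5 do?

A: The sum of the three bond angles at N5 goes from 360° in the form it leaves to about 340° in the transition state and to 360° in the form it reaches.

B: And the bonds around C4?

A: C4-O1 comes to 1.20 Å in the transition structure, against 1.22 Å in the form it leaves and 1.22 Å in the form it reaches. C4-C2 measures 1.50 Å at the transition state, against 1.51 Å in the form it leaves and 1.51 Å in the form it reaches.

B: And the route over the top?

A: Only one of the two paths over the top was calculated.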